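`CO[C:5](C)=[C:4]=O.FC(F)(F)c1cccc([CH:9]=[O:1])c1`

Which of the bonds C5-C9, C4-O1, C5-C4 and C9-O1 have to be made, and which broken, in `CO[C:5](C)=[C:4]=O.FC(F)(F)c1cccc([CH:9]=[O:1])c1>>CO[C@:5]1(C)[C:4](=O)[O:1][C@H:9]1c1cccc(C(F)(F)F)c1`?

As drawn, from left to right, this step is a [2+2] cycloaddition of a ketene with a carbonyl compound to a beta-lactone.

Two bonds form. C5-C9 is the new carbon-carbon bond that joins the two molecules, and C4-O1 is the new carbon-oxygen bond that closes the ring. Both of the other bonds are drawn double on the left and single on the right: C5-C4 drops to a single bond, and C9-O1 drops to a single bond. No pair of atoms that is bonded on the left comes apart on the right.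

What are the two molecules on the left? The ketene has C4 at its centre, with a double bond to C5 and another to an unlabelled oxygen. C5 carries a methoxy group and a methyl group. The carbonyl compound is an aldehyde: C9 is double-bonded to O1 and carries a hydrogen and a benzene ring. That ring bears a trifluoromethyl group in the meta position relative to C9.

What stands on the right? There is one molecule, the beta-lactone, and it contains a four-membered ring. Its members run in the order C5, C4, O1, C9, closing back on C5.

What surrounds each reacting atom in the product? C5 and C9 each have four single bonds, and both are drawn as stereocentres with a defined configuration. C4 has its double bond to the unlabelled oxygen and single bonds to C5 and O1. O1 has two ring neighbours, C4 and C9.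

Reaction energies are differences between the separate, relaxed molecules of the two sides; both levels are run on one set of geometries, from B3LYP-D3(BJ)/def2-SVP; electronic energies in the gas phase are used throughout.

From B3LYP/def2-SVP to B3LYP-D3(BJ)/def2-SVP this step's reaction energy goes from -32.0 kcal/mol to -39.5 kcal/mol; that is a shift of -7.5 kcal/mol.

Within the class, over 383 counted steps, the shift has a median of -5.6 kcal/mol, eight of ten from -7.2 kcal/mol to -4.3 kcal/mol; this step is among those counted and lies under that span.

On a further step of the class, take 5.6 kcal/mol off the value at B3LYP/def2-SVP, and the result estimates that step's reaction energy at B3LYP-D3(BJ)/def2-SVP; 1.6 kcal/mol is the margin, as far as that span reaches from the median; such a margin covers the move from one level to the other and says nothing of the error left at the second.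

This step by the rule: -32.0 kcal/mol less 5.6 kcal/mol comes to -37.6 kcal/mol, against -39.5 kcal/mol at B3LYP-D3(BJ)/def2-SVP, a gap of 1.9 kcal/mol, outside the margin.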